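Student: How high is the barrier when `O=C1OC[C@@H]1O` splits into `C=CO` and `O=C=O`, and what does the transition state look like?

Tutor: Let us take it in two movements, a forecast from the structures alone and then the calculation. On seeing the structures, the forecaster thought of a four-membered ring that falls apart into two unsaturated pieces. The labelled reaction is `O=[C:9]1[O:2][CH2:3][C@@H:7]1O>>O[CH:7]=[CH2:3].O=[C:9]=[O:2]`. In the drawn reactant the ring holds C9, O2, C3 and C7. C7-C9 breaks and C3-O2 breaks. C7-C3 rises to a double bond, and O2-C9 rises to a double bond.

The forecaster reasoned that a ring opening of this kind would avoid an even, symmetric stretch of both bonds. It expected C3-O2 to be stretched considerably at the transition state, because the departing oxygen was thought to carry negative charge well as part of a carboxylate-like unit. The forecaster argued that positive character would then gather on C3, and that a plain methylene carbon would stabilise it poorly. The hydroxyl group on C7 was expected to give no help to that centre. C7-C9 was expected to be lengthened as well, though to a smaller extent. For the barrier, the forecaster reasoned that nothing would steady a separation of charge in the gas phase. It thought that the kind of functional used and the zero-point energy would each take something off. On position, the forecaster argued that the release of energy should pull the transition state toward the reactant, while one largely broken bond would pull it the other way; it concluded that the transition state would be central.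

The data set of Grambow, Pattanaik and Green reports no path followed down from this saddle point; it checked that the motion of the imaginary mode fits the bonds that change. The saddle point and the energies at B97-D3/def2-mSVP are the set's: electronic energies with zero-point energy in the gas phase, each side as the set optimised it, the molecules of a side together as one complex. Ours, at B3LYP-D3(BJ)/def2-SVP on the set's geometries, are the bond orders (Wiberg, IAO basis), the IAO charges and any energy named at that level.

Now the geometry, bond by bond. The optimised reactant has C7-C9 at 1.55 Å in the reactant, and the saddle point has C7-C9 at 1.77 Å at the transition state. For this carbon-carbon distance, the forecast of 1.85 Å for C7-C9 came out 0.08 Å too long, which counts as a hit. The other breaking bond appears as C3-O2 at 1.48 Å in the reactant, set beside C3-O2 at 2.14 Å at the transition state. The forecast of 2.05 Å for C3-O2 came out 0.09 Å too short, which counts as a hit.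

The vibrational analysis of the saddle point yields a single imaginary frequency of 804i cm-1.

Next the energies. The calculation finds a -26.1 kcal/mol reaction energy. For the way back it has a reverse barrier of 55.3 kcal/mol above the products' complex. The forward climb comes out as a 29.2 kcal/mol barrier above the reactant. On that height: the blind forecast of 38.0 kcal/mol for the barrier came out 8.8 kcal/mol too high.

What remains is how far the bonds have changed at the saddle point. In bond-order terms, C7-C9 has made 38% of its change in bond order at the transition state, and C3-O2 has made 73% of its change in bond order. On average the two breaking bonds stand at 55% of their change in bond order. As to where the transition state stands between the two sides, the blind forecast that the transition state would be central holds: the saddle point is central.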